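The ring to look at has five atoms at the saddle point, and they can be picked out of the drawn step: `Br[C:7]#[N+:3][O-:5].FC(F)[C:9](C1CC1)=[O:1]>>FC(F)[C@@:9]1(C2CC2)[O:5][N:3]=[C:7](Br)[O:1]1`. C7, N3 and O5 come from `[O-:5][N+:3]#[C:7]Br`, where bromine stands on C7. O1 and C9 come from `[O:1]=[C:9](C(F)F)C1CC1`, where C9 carries the difluoromethyl group and the cyclopropyl ring. The step drawn here, read from left to right, is a 1,3-dipolar cycloaddition of a nitrile oxide to a carbonyl group.

What has to change between the two sides? Two bonds form, C7-O1 and O5-C9. O1-C9 drops to a single bond, and C7-N3, drawn triple on the left, stands double on the right.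

A sceptic's next question concerns the origin of the structures. The saddle point and the minima on both sides were optimised at B3LYP-D3(BJ)/def2-SVP, and every other level named here is a single point on those geometries. How high is the barrier at the geometry's own level? What does each other level give for it? And how far does each of those numbers lie from the first?

What follows is electronic energy at B3LYP-D3(BJ)/def2-SVP in the gas phase, with each barrier counted from the separated molecules, wherever nothing else is named. The calculation gives an 8.5 kcal/mol barrier at B3LYP-D3(BJ)/def2-SVP in the gas phase, in electronic energy, above the separated molecules. The first single point brings a 10.2 kcal/mol barrier at M06-2X/6-31G(d)//B3LYP-D3(BJ)/def2-SVP in the gas phase, in electronic energy, above the separated molecules. Keeping that functional and changing the basis set leads to a 14.5 kcal/mol barrier at M06-2X/def2-TZVP//B3LYP-D3(BJ)/def2-SVP in the gas phase, in electronic energy, above the separated molecules. Another functional with that same basis set returns a 15.1 kcal/mol barrier at ωB97X-D/def2-TZVP//B3LYP-D3(BJ)/def2-SVP in the gas phase, in electronic energy, above the separated molecules.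

What about the energy between the two ends of the step? At the geometry's own level, the calculation has a reaction energy of -35.3 kcal/mol at B3LYP-D3(BJ)/def2-SVP in the gas phase, in electronic energy, between the separate, relaxed molecules of the two sides. The first single point yields a reaction energy of -48.8 kcal/mol at M06-2X/6-31G(d)//B3LYP-D3(BJ)/def2-SVP in the gas phase, in electronic energy, between the separate, relaxed molecules of the two sides. The change of basis set brings a reaction energy of -40.7 kcal/mol at M06-2X/def2-TZVP//B3LYP-D3(BJ)/def2-SVP in the gas phase, in electronic energy, between the separate, relaxed molecules of the two sides. The other functional returns a reaction energy of -36.4 kcal/mol at ωB97X-D/def2-TZVP//B3LYP-D3(BJ)/def2-SVP in the gas phase, in electronic energy, between the separate, relaxed molecules of the two sides.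

How large is each barrier's difference, stated directly? Taking the levels in the same order, with B3LYP-D3(BJ)/def2-SVP as the reference, M06-2X/6-31G(d)//B3LYP-D3(BJ)/def2-SVP gives a barrier, counted from the separated molecules, that is 1.7 kcal/mol higher, in electronic energy in the gas phase. Then, with B3LYP-D3(BJ)/def2-SVP as the reference, M06-2X/def2-TZVP//B3LYP-D3(BJ)/def2-SVP gives a barrier, counted from the separated molecules, that is 6.0 kcal/mol higher, in electronic energy in the gas phase. And with B3LYP-D3(BJ)/def2-SVP as the reference, ωB97X-D/def2-TZVP//B3LYP-D3(BJ)/def2-SVP gives a barrier, counted from the separated molecules, that is 6.6 kcal/mol higher, in electronic energy in the gas phase.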